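`CC(=O)O[C:8]([CH:3]=[CH2:9])=[CH2:4].O=C[CH:7]=[CH2:2]`

Look at the two structures with me, the way somebody without a computer would. The forecaster reasoned that the four diene carbons of the enol ester would add across the carbon-carbon double bond of the enal in a single event. It reasoned that the ester oxygen on C8 would push electron density mainly toward the neighbouring terminus C4. It thought that the aldehyde group would make C2 the electrophilic end of the enal, and that C7 would be the weaker partner. The forecaster argued that the pairing drawn here should join the activated C4 to the weaker C7, and that the other terminus C9 should meet the electrophilic C2. From that mismatch it expected the two new bonds to develop unevenly, with the contact at C2 expected to be the tighter one and the contact at C7 the wider one. The forecaster assumed that bringing two molecules together would cost freedom of motion, so that the free-energy barrier should stand above the purely electronic one. It also expected the saddle point to come well before the ring has the geometry of the product.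

Now let us fix the names. In what comes next, partner A is `[CH2:9]=[CH:3][C:8](=[CH2:4])OC(C)=O`, which bears C3, C4, C8 and C9, and partner B is `[CH2:2]=[CH:7]C=O`, which bears C2 and C7. What do the drawings demand? C9-C2 forms and C4-C7 forms, and a six-membered carbon ring is the result. C9-C3 drops to a single bond, C8-C4 drops to a single bond, C2-C7 drops to a single bond, and C3-C8 rises to a double bond. The ester oxygen stays on C8, and the aldehyde group stays on C7. At the saddle point the reacting atoms form a ring of six atoms, in the exo arrangement, with the aldehyde carbonyl group s-cis to the C2-C7 double bond.

Where do the two contacts stand at that point? The optimised structure has C9-C2 measuring 2.06 Å at the transition state. On this distance, the forecast of 2.15 Å for C9-C2 came out 0.09 Å too long, which counts as a hit. And the other end of the ring? There you find C4-C7 measuring 2.52 Å. The forecast of 2.45 Å for C4-C7 came out 0.07 Å too short, which counts as a hit. For scale, the finished ring shows C9-C2 measuring 1.55 Å at the product end of the path and C4-C7 measuring 1.55 Å.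

How does the motion over the saddle point look? The structure carries a single imaginary frequency of 436i cm-1, and of the stretching of the two forming bonds in the imaginary mode, C9-C2 makes up 70%.

Lengths are one way to look at bonding; you can also ask how many electrons are shared. A word on definitions: the charges are IAO charges and the bond orders are of Wiberg's kind, in the IAO basis, at B3LYP-D3(BJ)/def2-SVP. Counted that way, C9-C2 has made 45% of its change in bond order at the transition state, and C4-C7 has made 25% of its change in bond order. Across both contacts, the two forming bonds have made 35% of their change in bond order on average. Which brings you to the position of the saddle point along the path: the blind forecast that the transition state would be early holds: this is an early transition state.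

Does charge pass between the molecules? In the calculation, partner A has given up 0.08 e of charge at the transition state. The frontier orbitals can be set beside this: the gap from the HOMO of partner A to the LUMO of partner B at B3LYP-D3(BJ)/def2-SVP, 4.5 eV, is smaller than the gap from the HOMO of partner B to the LUMO of partner A at B3LYP-D3(BJ)/def2-SVP, 6.0 eV.

Only the height remains. Before any energy, the convention: the level is ωB97M-V/def2-TZVP//B3LYP-D3(BJ)/def2-SVP in the gas phase and the energies are given in free energy (harmonic, 1 atm), unless something else is named; a barrier is counted from the separated molecules. What does bending the molecules cost, and what comes back? Here the 18.3 kcal/mol of electronic energy to distort partner A, the 10.1 kcal/mol of electronic energy to distort partner B and the electronic interaction energy of -19.7 kcal/mol between them add up to the barrier of 8.7 kcal/mol in electronic energy above the separated molecules at B3LYP-D3(BJ)/def2-SVP in the gas phase. What is the end point worth? The ring closure comes with a reaction energy in free energy (harmonic, 1 atm) between the separate, relaxed molecules of the two sides at ωB97M-V/def2-TZVP//B3LYP-D3(BJ)/def2-SVP in the gas phase that comes to -29.2 kcal/mol. And the climb itself? The computed result is a 30.2 kcal/mol barrier in free energy (harmonic, 1 atm) above the separated molecules at ωB97M-V/def2-TZVP//B3LYP-D3(BJ)/def2-SVP in the gas phase. As to that height, the blind forecast of 26.5 kcal/mol for the barrier in free energy (harmonic, 1 atm) above the separated molecules at ωB97M-V/def2-TZVP//B3LYP-D3(BJ)/def2-SVP in the gas phase came out 3.7 kcal/mol too low.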